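`CCC(=O)/[C:7](=[CH:5]\COC[CH:9]=[CH2:2])[CH:3]=[CH2:6]`

A propanoyl group sits on C7, the inner carbon of the conjugated run C5, C7, C3, C6. C5 bears a methylene carbon of an ether chain, and that chain runs through its oxygen and a second methylene carbon to C9. C9 carries a hydrogen and is double-bonded to C2, so C9 and C2 make up a terminal vinyl group. C6 and C2 are both terminal methylene carbons. The step as drawn is `CCC(=O)/[C:7](=[CH:5]\COC[CH:9]=[CH2:2])[CH:3]=[CH2:6]>>CCC(=O)[C:7]1=[CH:3][CH2:6][CH2:2][C@H:9]2COC[C@H:5]21`. The step drawn here, read from left to right, is an intramolecular Diels-Alder reaction. Two bonds form, C5-C9 and C6-C2. C7-C3 rises to a double bond, while C5-C7, C3-C6 and C9-C2 each drop to a single bond. As drawn, the product holds a six-membered carbon ring fused to a five-membered ring that contains the oxygen.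

The forecaster reasoned that the tether would hold C5 and C9 near each other. It expected C5-C9 to run ahead of C6-C2 along the path, since C6-C2 would have to close the larger loop. The forecaster assumed a single concerted transition state with no intermediate, so it concluded that the path would run in one stage. The forecaster reasoned that the barrier would reflect an unactivated terminal alkene meeting a modestly deactivated diene, with the help of the tether set against the cost of closing the ether chain into a ring. The forecaster judged that a strongly exothermic closure would pull the transition state toward the reactant side. It thought the forming bonds would be substantially developed, and it concluded that the transition state would be central.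

For the energies below, unless the sentence names something else, read every energy as electronic energy at B3LYP-D3(BJ)/def2-SVP in the gas phase and every barrier as measured from the minimum at the reactant end of the path. The bond orders are of Wiberg's kind, in the IAO basis. The pairs to watch are C5 with C9 and C6 with C2: 3% into the stretch of the path in which the bonds change, the electronic energy at B3LYP-D3(BJ)/def2-SVP in the gas phase stands at 8.5 kcal/mol above the minimum at the reactant end of the path; C5-C9 is 2.64 Å long (bond order 0.06), C6-C2 is 2.77 Å long (0.06).

Where does the transition state lie? The transition state lies at 44% of the stretch of the path in which the bonds change.

How high does the path climb? The calculation gives a 21.7 kcal/mol barrier in electronic energy above the minimum at the reactant end of the path at ωB97M-V/def2-TZVP//B3LYP-D3(BJ)/def2-SVP in the gas phase. The profile of the path itself carries a 16.5 kcal/mol barrier in electronic energy above the minimum at the reactant end of the path at B3LYP-D3(BJ)/def2-SVP in the gas phase. The blind forecast of 22.0 kcal/mol for the barrier in electronic energy above the minimum at the reactant end of the path at B3LYP-D3(BJ)/def2-SVP in the gas phase proved 5.5 kcal/mol too high.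

How far have the forming bonds come at that saddle point? The blind forecast that the transition state would be central does not hold: at the transition state the two forming bonds stand, on average, at 33% of their change in bond order; under 40% counts as early and over 60% as late, so it is early; the per cent of the stretch measures something else, the place on the way. C6-C2 and C5-C9 are about equally far along at the transition state.

Does one bond change ahead of the other along the path? The blind forecast that C5-C9 would change before C6-C2 along the path does not hold: along the path C6-C2 and C5-C9 change together. C5-C9 is half changed at 55% of the stretch of the path in which the bonds change, and C6-C2 is half changed at 54% of that stretch. On the overall form of the path, the blind forecast that the path would run in one stage holds: along the path the bonds change in one stage.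

Now C5-C9 and C6-C2 again: 76% into the stretch of the path in which the bonds change, the electronic energy at B3LYP-D3(BJ)/def2-SVP in the gas phase stands at 2.8 kcal/mol below the minimum at the reactant end of the path; C5-C9 is 1.91 Å long (bond order 0.77), C6-C2 is 1.91 Å long (0.82). At 76% of that stretch the path is not yet at its end: the energy there lies 44.9 kcal/mol above the minimum at the product end of the path. The step has a -47.7 kcal/mol reaction energy in electronic energy between the minima at the two ends of the path at B3LYP-D3(BJ)/def2-SVP in the gas phase.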